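What has to change, bond by bond, in `[N-:5]=[N+:9]=[O:3].C[C:1]#[C:7]C1CCCC1>>C[c:1]1[n:5][n:9][o:3][c:7]1C1CCCC1`?

The step drawn here, read from left to right, is a 1,3-dipolar cycloaddition of nitrous oxide to an alkyne.

Two bonds have to be made, O3-C7 and N5-C1, and no atom leaves its partner. Nitrous oxide is a chain of three atoms, N5, N9 and O3, drawn with two double bonds; N5 bears the formal negative charge, N9 the formal positive charge, and O3 none. The alkyne is internal: C1 bears a methyl group, C7 bears a cyclopentyl group through one ring carbon, and the triple bond C7-C1 joins them. The new bonds pair the oxygen end of the chain with the carbon bearing the cyclopentyl group, and the nitrogen end with the carbon bearing the methyl group. The product has a ring of five atoms, C1, N5, N9, O3 and C7, and it is drawn with no formal charge. C7-C1, a triple bond in the alkyne, is a ring bond there, as are O3-N9 and N9-N5, each a double bond in nitrous oxide.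

A barrier is counted from the separated molecules; barriers are told in electronic energy, at B3LYP-D3(BJ)/def2-SVP; no structure was relaxed in a solvent model: each such model acts on the gas-phase geometries as they are. The barrier of this step is 24.2 kcal/mol in a conductor-like polarizable continuum model of acetonitrile, 23.6 kcal/mol in the SMD (solvation model based on density) continuum model of acetonitrile, and the shift is -0.6 kcal/mol. Looking at all 99 counted steps of this class, eight of ten shifts lie from -1.2 kcal/mol to -0.7 kcal/mol, around a median of -1.1 kcal/mol; this step belongs to those counted and lies above that span. As for a further step of this class, the barrier in the conductor-like model of acetonitrile less 1.1 kcal/mol serves as the estimate of the one in the SMD model of acetonitrile; the margin that goes with the estimate is 0.4 kcal/mol, the farthest that the span runs from its median; that margin is on the change of model alone. On the present step 24.2 kcal/mol less 1.1 kcal/mol comes out at 23.1 kcal/mol; the barrier computed in the SMD model of acetonitrile is 23.6 kcal/mol, and that leaves 0.5 kcal/mol, outside the margin; the barrier in the conductor-like model of acetonitrile, left as it is, lies 0.6 kcal/mol from the value computed in the SMD model of acetonitrile.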